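The bonds to be made and broken stand in the reaction as drawn: `O=[C:9]([CH:5]=[N+:4]=[N-:1])[CH2:8]c1cccnc1>>[N:1]#[N:4].O=[C:9]=[CH:5][CH2:8]c1cccnc1`. The step drawn here, read from left to right, is a Wolff rearrangement. C8-C5 forms, while C8-C9 and C5-N4 break; C9-C5 rises to a double bond, and N4-N1 rises to a triple bond. The reactant, `[N-:1]=[N+:4]=[CH:5][C:9](=O)[CH2:8]c1cccnc1`, is a diazo ketone. Its chain runs from a pyridine ring through the methylene carbon C8 to the carbonyl carbon C9, which carries the oxygen, and on to C5, which bears one hydrogen and the diazo group. In that group, C5-N4 is drawn as a double bond and N4-N1 as a double bond as well, with a formal positive charge on N4 and a formal negative charge on the terminal atom N1. C8 bears two hydrogens and the ring, attached through a ring carbon that is separated from the ring nitrogen by one further carbon. The ring is six-membered and holds one nitrogen, and none of its bonds stands among those that change. The products are two molecules. One is dinitrogen, `[N:1]#[N:4]`, made of N1 and N4 alone and drawn with formal charges on neither atom. The other is the ketene `O=[C:9]=[CH:5][CH2:8]c1cccnc1`, in which C5 now bears C8 and its one hydrogen, C9 bears the oxygen and C5, and C8 keeps the ring and its two hydrogens. Geometries from B3LYP-D3(BJ)/def2-SVP; on them electronic energies in the gas phase, barriers from the reactant at its lowest located minimum. The barrier of this step: 37.7 kcal/mol at M06-2X/def2-TZVP; 33.8 kcal/mol at ωB97M-V/def2-TZVP; the move, -3.9 kcal/mol. Of its class 101 steps are computed alike: for them that move has a median of -4.0 kcal/mol, and eight of ten lie between -4.3 kcal/mol and -3.7 kcal/mol: this step lies inside that span. A next step of this class computed alike: its barrier at M06-2X/def2-TZVP plus the class's median, give or take 0.3 kcal/mol, is what to expect at ωB97M-V/def2-TZVP: it held in eight of ten or more of these steps. For this step the sum is 33.7 kcal/mol and the barrier at ωB97M-V/def2-TZVP 33.8 kcal/mol: 0.1 kcal/mol apart, within the allowance; taken as it is, the barrier at M06-2X/def2-TZVP misses that at ωB97M-V/def2-TZVP by 3.9 kcal/mol; this step is one of the 101 steps counted.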